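How high is the barrier of the step `CN(C)[C@H]1C[C@@H:8]2[CH:7]=[CH:9][C@H:6]1[C:5](=O)[O:4]2>>O=[C:5]=[O:4].CN(C)[C@H]1C[CH:8]=[CH:7][CH:9]=[CH:6]1`, and which number does the word barrier stand for?

As drawn, C5 is a carbonyl carbon bound to the ring oxygen O4 and to C6. O4 is also bound to C8, and C6 and C8 are the ring carbons on either side of the double bond between C9 and C7. The ring carbon beside C6 carries the dimethylamino group, and a methylene group links that carbon to C8. The bonds C6-C5 and C8-O4 break, so C5 leaves with O4 and its carbonyl oxygen. C6-C9 and C7-C8 each rise to a double bond, C9-C7 drops to a single bond, and O4-C5 rises to a double bond.

The step drawn here, read from left to right, is a retro-Diels-Alder loss of carbon dioxide from the bicyclic adduct of a 2-pyrone and an alkene.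

The forecaster reasoned that opening the bicyclic framework should ease the transition state. From the structures one would expect the conjugated diene that forms to help in the same way. The forecaster mistakenly judged that the dimethylamino group should stabilize partial positive character at C6, though a saturated carbon lies between them and blocks conjugation with the nitrogen lone pair. On that premise, the supposed donation should lower the barrier a little. The forecaster reasoned that the pi bonds of carbon dioxide would offset the two broken sigma bonds. The new diene and the opened framework should add to that gain. The forecaster expected the products to lie below the reactant.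

Unless something else is named, barriers are counted from the reactant at its lowest located minimum and given in electronic energy, in the gas phase, at ωB97M-V/def2-TZVP//B3LYP-D3(BJ)/def2-SVP.

The calculation finds a barrier that comes to 37.8 kcal/mol above the reactant at its lowest located minimum, in electronic energy at ωB97M-V/def2-TZVP//B3LYP-D3(BJ)/def2-SVP in the gas phase. The blind forecast of 33.0 kcal/mol for the barrier in electronic energy above the reactant at its lowest located minimum at ωB97M-V/def2-TZVP//B3LYP-D3(BJ)/def2-SVP in the gas phase came out 4.8 kcal/mol too low.

The first rung of the ladder of energies is a barrier that comes to 35.4 kcal/mol above the reactant at its lowest located minimum, in electronic energy with zero-point energy at ωB97M-V/def2-TZVP//B3LYP-D3(BJ)/def2-SVP in the gas phase. The second rung is a barrier that comes to 35.6 kcal/mol above the reactant at its lowest located minimum, in enthalpy at ωB97M-V/def2-TZVP//B3LYP-D3(BJ)/def2-SVP in the gas phase.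

The free energy of activation is the difference in Gibbs free energy between the saddle point and the reactant, the quantity that enters a rate expression. For this step the climb comes to a barrier that comes to 35.2 kcal/mol above the reactant at its lowest located minimum, in free energy (harmonic, 1 atm) at ωB97M-V/def2-TZVP//B3LYP-D3(BJ)/def2-SVP in the gas phase. The treatment of the low modes brings a barrier that comes to 35.1 kcal/mol above the reactant at its lowest located minimum, in free energy (low modes after Grimme, 1 atm) at ωB97M-V/def2-TZVP//B3LYP-D3(BJ)/def2-SVP in the gas phase. The standard state comes next, with a barrier that comes to 35.2 kcal/mol above the reactant at its lowest located minimum, in free energy (harmonic, 1 M) at ωB97M-V/def2-TZVP//B3LYP-D3(BJ)/def2-SVP in the gas phase. Its counterpart for the low modes is a barrier that comes to 35.1 kcal/mol above the reactant at its lowest located minimum, in free energy (low modes after Grimme, 1 M) at ωB97M-V/def2-TZVP//B3LYP-D3(BJ)/def2-SVP in the gas phase.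

So far every number has shared one zero. The count has a second zero, which yields a barrier that comes to 38.6 kcal/mol above the minimum at the reactant end of the path, in electronic energy at ωB97M-V/def2-TZVP//B3LYP-D3(BJ)/def2-SVP in the gas phase.

What remains is where the step leads. The step has a reaction energy of -1.7 kcal/mol between the separate, relaxed molecules of the two sides, in electronic energy at ωB97M-V/def2-TZVP//B3LYP-D3(BJ)/def2-SVP in the gas phase. The blind forecast of -15.0 kcal/mol for the reaction energy in electronic energy between the separate, relaxed molecules of the two sides at ωB97M-V/def2-TZVP//B3LYP-D3(BJ)/def2-SVP in the gas phase came out 13.3 kcal/mol too low. The path has a reaction energy of -5.3 kcal/mol between the minima at the two ends of the path, in electronic energy at ωB97M-V/def2-TZVP//B3LYP-D3(BJ)/def2-SVP in the gas phase. The same path also has a reaction energy of -8.8 kcal/mol between the minima at the two ends of the path, in electronic energy at B3LYP-D3(BJ)/def2-SVP in the gas phase.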